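A: Seeing `CS[C:2](=[S:4])[O:7][C@:8]1(C(F)(F)F)CCC[CH2:6]1>>CS[C:2]([SH:4])=[O:7].FC(F)(F)[C:8]1=[CH:6]CCC1`, the forecaster pictured a six-membered cyclic transition state.

B: As drawn, from left to right, this step is a Chugaev elimination. What can be read straight off the drawing?

A: C8 is a tertiary carbon in a five-membered ring. It bears the trifluoromethyl group and O7, and O7 is joined to C2. That carbon also carries S4 by a double bond, along with a methylthio group. C6 is the ring neighbour of C8 and holds H6. H6-S4 forms, while H6-C6 and C8-O7 break. C6-C8 rises to a double bond, O7-C2 rises to a double bond, and C2-S4 drops to a single bond.

B: How did the forecaster get from there to a barrier?

A: The forecaster reasoned that a tertiary C8 should eliminate readily. The forecaster argued that the carbon-oxygen bond should be weaker there and the new alkene more substituted.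

B: And the trifluoromethyl group on that same carbon?

A: The forecaster expected cleavage of the carbon-oxygen bond to run somewhat ahead of the hydrogen transfer. That would leave partial positive charge on C8, and the group should punish that charge. The forecaster concluded that the barrier should sit a little above that of the same tertiary centre without fluorine.

B: What about the geometry?

A: The forecaster expected a more synchronous, tighter transition state than for an ordinary tertiary centre. The forecaster guessed a carbon-oxygen bond stretched past its normal length but short of dissociation, and it guessed a lengthened H6-C6 as well. Both coordinates should be substantially but not fully advanced, so the forecaster judged the transition state central.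

B: Now the calculation. What kind of saddle point is there?

A: It comes with a single imaginary frequency of 443i cm-1, and the path runs in one stage.

B: Start with the carbon losing its hydrogen.

A: The optimised structure has H6-C6 at 1.10 Å at the reactant end of the path and H6-C6 at 1.23 Å at the transition state. The forecast of 1.38 Å for H6-C6 is 0.15 Å longer than the calculated value.

B: And the bond to oxygen?

A: Next comes C8-O7 at 1.44 Å at the reactant end of the path, then C8-O7 at 2.10 Å at the transition state. The forecast of 2.02 Å for C8-O7 is 0.08 Å shorter than the calculated value and counts as a hit.

B: What of the sulfur that receives the hydrogen?

A: On that side the path has H6-S4 at 1.80 Å and H6-S4 at 1.35 Å at the product end of the path. The saddle point also carries an angle H6-C6-C8-O7 of -1° at the transition state.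

B: By bond order is meant the Wiberg bond order in the IAO basis, by charge the IAO charge, at B3LYP-D3(BJ)/def2-SVP. Where do the three bonds stand?

A: H6-S4 has covered 32% of the way to its product bond order at the transition state; H6-C6 has covered 37% of the way to its product bond order; C8-O7 has covered 69% of the way to its product bond order. On average the three forming and breaking bonds stand at 46% of their change in bond order, alongside a synchronicity of 0.75 at the transition state. The blind forecast that the transition state would be central holds: the saddle point is central.

B: How does C8-O7 compare with the other two?

A: C8-O7 is further along than H6-C6 at the transition state, and at the transition state, H6-S4 is less advanced than C8-O7.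

B: Does the imaginary mode spread its motion over them evenly?

A: H6-S4 makes up 51% of the stretching of the three forming and breaking bonds in the imaginary mode; H6-C6 makes up 30% of the stretching of the three forming and breaking bonds in the imaginary mode; C8-O7 makes up 18% of the stretching of the three forming and breaking bonds in the imaginary mode.

B: And the remaining bonds of the ring of reacting atoms?

A: The saddle point has C6-C8 with a bond order of 1.29 at the transition state, O7-C2 with a bond order of 1.50 and C2-S4 with a bond order of 1.28. On the oxygen, the calculation pairs O7 with a charge of -0.30 e at the reactant end of the path with O7 with a charge of -0.44 e at the transition state.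

B: Then the energies. Where does the path end, and how high is the pass?

A: The level is PBE0-D3(BJ)/def2-TZVP//B3LYP-D3(BJ)/def2-SVP in the gas phase, the energies are given in free energy (harmonic, 1 M) and a barrier is counted from the reactant at its lowest located minimum, unless something else is named. The two products come out with a reaction energy of -10.1 kcal/mol between the separate, relaxed molecules of the two sides, in free energy (harmonic, 1 M) at PBE0-D3(BJ)/def2-TZVP//B3LYP-D3(BJ)/def2-SVP in the gas phase. The calculation gives a barrier that comes to 25.8 kcal/mol above the reactant at its lowest located minimum, in free energy (harmonic, 1 M) at PBE0-D3(BJ)/def2-TZVP//B3LYP-D3(BJ)/def2-SVP in the gas phase. The blind forecast of 33.0 kcal/mol for the barrier in free energy (harmonic, 1 M) above the reactant at its lowest located minimum at PBE0-D3(BJ)/def2-TZVP//B3LYP-D3(BJ)/def2-SVP in the gas phase lies 7.2 kcal/mol over the calculated value.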